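Start with what the drawing settles, and leave the rest open. `O=[C:2]1[CH2:6][CH:7]=[C:8](c2cccc(F)c2)[CH2:3][O:5]1` is a six-membered ring with one oxygen in it, a cyclic ester. C2 is the ester carbon: it bears the carbonyl oxygen and is bonded to the ring oxygen O5 and to C6. O5 is bonded to C3, a methylene group, which is attached to C8. C8 bears the fluorophenyl ring and stands in a double bond to C7, which carries one hydrogen. C6, another methylene group, sits between C7 and C2.

The products fix what must happen. Two ring bonds break, C6-C2 and C3-O5. C2 leaves with both its oxygens as `O=[C:2]=[O:5]`. O5-C2 rises to a double bond. The carbons C6, C7, C8 and C3 stay joined as the diene `[CH2:6]=[CH:7][C:8](=[CH2:3])c1cccc(F)c1`. C6-C7 rises to a double bond, C8-C3 rises to a double bond, and C7-C8 drops to a single bond. That much is bookkeeping; timing and cost remain open.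

What could be foreseen from the structures alone? The forecaster reasoned that the barrier would have to pay for stretching two single bonds at once. The forecaster guessed a figure for that barrier. It reasoned that C3-O5 should stretch first. As that bond stretched, C3 was mistakenly expected to pass its developing charge or radical character through C8 into the aryl ring; C8 is the middle carbon of the allyl unit, so that character can spread to C7 but not into the aryl ring. O5 was expected to take up electron density and share it with the carbonyl at C2. The forecaster wrongly held that C6 should find no comparable stabilization until the diene was largely formed; C6 is allylic too, and it is the end that can conjugate with the aryl ring, through C7 and C8. The forecaster concluded that the path would have one transition state and no intermediate. The forecaster judged that the stable fragments should keep the transition state from coming late. It judged that the transition state would stand roughly midway, with both bonds still partly intact.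

Each of these claims needs a number, and the terms have to be fixed first. What follows is electronic energy at B3LYP-D3(BJ)/def2-SVP in the gas phase wherever nothing else is named, with each barrier counted from the minimum at the reactant end of the path. The bond orders are of Wiberg's kind, in the IAO basis.

Is there a resting place between reactant and products? The blind forecast that the path would run in one stage holds: the path runs in one stage.

What does the molecule look like close to the top? The two ring bonds that must break are the ones to inspect, and a sceptic wants both lengths and both bond orders. At 50% of the stretch of the path in which the bonds change the electronic energy at B3LYP-D3(BJ)/def2-SVP in the gas phase is 41.1 kcal/mol above the minimum at the reactant end of the path, with C6-C2 at 1.79 Å (bond order 0.60), C3-O5 at 2.14 Å (0.32). Is that the summit itself, or does the summit lie elsewhere? The transition state lies at 52% of the stretch of the path in which the bonds change. The blind forecast that the transition state would be central holds: judged by how far the bond changes have come, the transition state is central.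

How much does the passage cost? Two figures answer that. The path itself has a 41.2 kcal/mol barrier in electronic energy above the minimum at the reactant end of the path at B3LYP-D3(BJ)/def2-SVP in the gas phase. Beside it stands a 46.2 kcal/mol barrier in electronic energy above the minimum at the reactant end of the path at ωB97M-V/def2-TZVP//B3LYP-D3(BJ)/def2-SVP in the gas phase. Returning to the height: the blind forecast of 38.0 kcal/mol for the barrier in electronic energy above the minimum at the reactant end of the path at B3LYP-D3(BJ)/def2-SVP in the gas phase was 3.2 kcal/mol too low.

Now the sequence. A single point cannot settle it. Each bond has to be timed on its own, against the same mark. C3-O5 reaches half of its change at 41% of the stretch of the path in which the bonds change, and C6-C2 reaches half of its change at 58% of that stretch. On the question of sequence, the blind forecast that C3-O5 would change before C6-C2 along the path holds: along the path C6-C2 lags behind C3-O5.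

One stretch remains, the way to the products, and the same two bonds are the ones to read there. Past the summit, at 77% of the stretch of the path in which the bonds change the electronic energy at B3LYP-D3(BJ)/def2-SVP in the gas phase is 31.1 kcal/mol above the minimum at the reactant end of the path, with C6-C2 at 2.11 Å (bond order 0.22), C3-O5 at 2.32 Å (0.07).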